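`[CH:1]#[N+:8][S-:7].c1cncc([C:6]2=[CH:9]CCC2)c1>>c1cncc([C@@:6]23CCC[C@@H:9]2[CH:1]=[N:8][S:7]3)c1`

`[CH:1]#[N+:8][S-:7].CC(C)[C:6]1=[CH:9]CCC1>>CC(C)[C@@:6]12CCC[C@@H:9]1[CH:1]=[N:8][S:7]2`

One class holds both reactions shown: taken from left to right as drawn, either one is a 1,3-dipolar cycloaddition of a nitrile sulfide to an alkene.

The same small molecule stands on the left-hand side of both reactions: the nitrile sulfide `[CH:1]#[N+:8][S-:7]`, a chain of C1, N8 and S7 with a triple bond between C1 and N8, a formal plus charge on N8 and a formal minus charge on S7. Its partner in each case is a cyclopentene with its ring double bond between C6 and C9. On the right-hand side of each reaction stands one bicyclic molecule. Two bonds form, C1-C9 and S7-C6, and they close a new five-membered ring of C1, N8, S7, C6 and C9, which shares the C6-C9 edge with the carbocycle. No bond is gone outright. C9-C6 drops to a single bond, C1-N8 is drawn as a double bond on the right-hand side, and the formal charges are gone. The one change between the reactions is the group on C6: the 3-pyridyl group in the 3-pyridyl member, and an isopropyl group joined through its central carbon in the isopropyl member. On both sides this group sits directly on C6, an atom whose bonds change: an alkene carbon on the left, and on the right a ring-fusion carbon bonded to S7.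

Either member's reaction energy is a difference between the separate, relaxed molecules of the two sides: right-hand side less left-hand side; reactants and products keep the structures optimised at B3LYP-D3(BJ)/def2-SVP, at whichever level their energy is computed; what is compared throughout is the electronic reaction energy in the gas phase; which member has the lower, that is the more negative, reaction energy is said only for differences above 1.0 kcal/mol.

Taken at B3LYP/def2-SVP, the reaction energy is -33.6 kcal/mol in the 3-pyridyl member's case and -37.1 kcal/mol in the isopropyl member's; the difference comes to 3.5 kcal/mol, and the lower value belongs to the isopropyl member.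

At B3LYP-D3(BJ)/def2-SVP the reaction energy of the 3-pyridyl member is -44.0 kcal/mol and that of the isopropyl member -47.6 kcal/mol, so that the isopropyl member lies 3.6 kcal/mol lower.

Subtracting the 3-pyridyl member's reaction energy from the isopropyl member's gives the energy of a formal exchange: the isopropyl member's reaction forwards, the 3-pyridyl member's backwards.

From B3LYP/def2-SVP to B3LYP-D3(BJ)/def2-SVP, -10.4 kcal/mol is the shift of the 3-pyridyl member's reaction energy and -10.5 kcal/mol that of the isopropyl member's; the difference reads -3.5 kcal/mol at B3LYP/def2-SVP and -3.6 kcal/mol at B3LYP-D3(BJ)/def2-SVP and so changes by 0.1 kcal/mol.

In this class, where 1,143 pairs of 638 reactions are counted, a pair's difference changes by a median of 0.8 kcal/mol, against 10.1 kcal/mol for a reaction energy alone, both as sizes; in eight pairs out of ten the change is 1.9 kcal/mol or less; for the 887 pairs that can be ranked at B3LYP/def2-SVP, the ranking at B3LYP-D3(BJ)/def2-SVP is the same in 799, reversed in 6 and too close to call in 82; this pair was itself counted for the class.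

If a pair is a new one of this class, the difference at B3LYP/def2-SVP serves as the estimate at B3LYP-D3(BJ)/def2-SVP, to within 1.9 kcal/mol eight times out of ten; the ranking is kept in 799 of 887 ranked pairs; single reaction energies are shifted at least twice as much, 10.1 kcal/mol against 0.8 kcal/mol in the median; whether either level is right in itself, these counts do not say.

For this pair the rule is off by 0.1 kcal/mol, a miss within the 1.9 kcal/mol that covers eight pairs in ten; the ranking is the same both times: the isopropyl member lies lower at B3LYP/def2-SVP and at B3LYP-D3(BJ)/def2-SVP.

How often such an estimate holds was counted on some computed cases of the class; for further cases it may hold less often.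

With the geometries unchanged, a better level, ωB97M-V/def2-TZVP, gives reaction energies of -51.1 kcal/mol for the 3-pyridyl member and -53.9 kcal/mol for the isopropyl member.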